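`[CH2:8]=[N+:7]=[N-:4].CCOC(=O)C[C:5]#[CH:3]>>CCOC(=O)C[C:5]1=[CH:3][N:4]=[N:7][CH2:8]1`

`CC(=O)[CH:8]=[N+:7]=[N-:4].CCOC(=O)C[C:5]#[CH:3]>>CCOC(=O)C[C:5]1=[CH:3][N:4]=[N:7][C@H:8]1C(C)=O`

As drawn, from left to right, either reaction is a 1,3-dipolar cycloaddition of a diazo compound to an alkyne.

The hydrogen member and the acetyl member share one alkyne partner, a terminal alkyne in which C3 carries hydrogen and C5 carries a methylene group joined to the carbonyl carbon of an ethyl ester. They also share the reacting diazo unit: C8 is doubly bonded to the middle nitrogen N7, which bears the positive formal charge and is doubly bonded to the terminal nitrogen N4, which bears the negative formal charge. In both reactions two bonds form, C8-C5 and N4-C3, and no bond breaks as drawn. C8-N7 drops to a single bond, and C5-C3, a triple bond in the alkyne, is a double bond in the product. The one change sits directly on C8, an atom that gains a bond. In the hydrogen member, C8 carries two hydrogens, and the diazo compound is diazomethane. In the acetyl member, an acetyl group replaces one of these hydrogens, and the diazo compound is diazoacetone. Each product is a neutral ring of five atoms, C8, C5, C3, N4 and N7, with the ester side chain on C5. C8 is a ring methylene group in the hydrogen member's product and carries the acetyl group and one hydrogen in the acetyl member's product.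

A gap is called only where it is larger than 1.0 kcal/mol; one set of geometries, from B3LYP-D3(BJ)/def2-SVP, serves both kinds of energy, and the harmonic frequencies come from there too; either member's barrier starts from the separated molecules; the numbers compared are barriers at B3LYP-D3(BJ)/def2-SVP in the gas phase; for the free energies every molecule counts as an ideal gas at 1 atm and 298.15 K; two freely moving molecules have become one body at the saddle point, which trades translation and rotation for vibration, and the free energy counts this trade where the electronic energy does not.

In electronic energy the barrier is 12.1 kcal/mol for the hydrogen member and 10.9 kcal/mol for the acetyl member: the two lie 1.2 kcal/mol apart, and the acetyl member has the lower barrier.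

The hydrogen member's barrier stands at 25.1 kcal/mol and the acetyl member's at 25.1 kcal/mol in free energy, alike to the tenth and so too close to call.

The hydrogen member's barrier moves by +13.0 kcal/mol from electronic energy to free energy, the acetyl member's by +14.2 kcal/mol; the gap between the two, counted as the acetyl member's barrier less the hydrogen member's, changes from -1.2 kcal/mol to 0.0 kcal/mol, by 1.2 kcal/mol.

Over 327 counted pairs, made of 313 reactions of this class, the same change of the kind of energy moves a barrier by 12.8 kcal/mol in the median and a pair's gap by 0.6 kcal/mol, sizes without sign; eight of ten gaps move by 1.1 kcal/mol or less; of the 226 pairs whose gap is called in electronic energy, the order is kept in free energy by 196, turned round by none and too close to call for 30; the count holds this pair too.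

If a further pair of this class is in question, what the gap is in electronic energy serves as the estimate in free energy, and 1.1 kcal/mol is what eight of ten keep within; the barriers themselves move at least twice as far: 12.8 kcal/mol in the median against 0.6 kcal/mol; these numbers are on the change of the kind of energy alone, not on how true the harmonic treatment is.

This pair's gap moves by 1.2 kcal/mol, beyond the 1.1 kcal/mol that eight of ten keep; the pair's order, called in electronic energy, comes too close to call in free energy.

How often such an estimate holds was counted on some computed cases of the class; for further cases it may hold less often.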